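Here is the catalytic step I mentioned, drawn from start to end. `[RhH2+:6]<-1<-2(<-[P:7](C)(C)CC[P:5]2(C)C)(<-[CH2:8]=[CH:4]1c1nc2c(c([n:3]1)[C@](C)(O)c1ccc(OC)cc1)cccc2)<-[OH:1]C>>[RhH+:6]<-1([C@H:4](c2[n:3]c(c3ccccc3n2)[C@](C)(O)c2ccc(OC)cc2)[CH3:8])(<-[P:7](CC[P:5]1(C)C)(C)C)<-[OH:1]C` C8-H6 forms, and Rh6-H6 and Rh6-C8 pass into an agostic contact. The change drawn is an insertion of an alkene into one rhodium-hydrogen bond of a cationic dihydride. Arrows in the drawing mark ligand atoms that lend electrons to the metal, and arrows from neighbouring carbons stand for one side-on hold. The neural network potential OrbMol v2 yielded energies and coordinates. At the start Rh6 carries bis(dimethylphosphino)ethane and methanol. An unnamed hydride also sits on Rh6 and stays in place through the step. The alkene C4-C8 lies side-on on Rh6, and C4 carries a fused ring of benzene and diazine. The ring carbon next to N3 bears a tertiary alcohol with a methyl group and a methoxyphenyl group. The methanol hydrogen H1 sits on the oxygen held by Rh6. The atoms to watch are H6, C8 and C4, with Rh6 at the centre. The system is a cation with one charge, treated without a counterion. The alkene starts lined up with the bond from Rh6 to H6, so no turn is in the barrier. One arrangement of the ligands was computed.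

A forecaster saw the drawing, the kind of step and a note on the starting form, and no number. The forecaster read the metal as a cationic trivalent rhodium, rich in electrons from its hydrides and strongly donating phosphines, which made the Rh6-H6 bond hydridic. The electron-poor diazine ring polarised the alkene, and the forecaster reasoned that the unhindered terminal C8 took H6 while C4 slid toward the metal as an alkyl carbon stabilised by the ring. With the alkene already aligned, and a saddle for hydrogen migration usually early and shallow, the forecaster settled on a small barrier, adding little for the carbinol group or for N3. Trading a metal-hydrogen bond and an alkene pi bond for a carbon-hydrogen bond and a metal-carbon bond looked favourable, though the crowded secondary alkyl at C4 and a less saturated metal gave some of that gain back, and an agostic contact or the ring nitrogen partly repaid it. At the saddle the forecaster kept H6 mostly on the metal, with Rh6-H6 only somewhat stretched.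

Now the calculation. OrbMol v2 aims to copy ωB97M-V/def2-TZVPD; a small network trained at this level on similar steps corrected its electronic energies. Electronic energies contain no zero-point energy, while a hydrogen moves in this step. The measure is gas-phase electronic energy, from the first minimum. The calculation gives the step a barrier that comes to 4.3 kcal/mol. One initial conformer underlies the barrier. On the barrier the forecaster offered 5.0 kcal/mol, which is 0.7 kcal/mol too high. The step ends 1.6 kcal/mol below its start. On the end minus the start the forecaster gave -11.0 kcal/mol, which is 9.4 kcal/mol too low.

Turn now to the bonds at the metal, in the order of the step. Rh6-H6 is 1.58 Å at the outset, 1.63 Å at the top and 1.89 Å at the finish. The forecast of 1.69 Å for Rh6-H6 at the saddle was 0.06 Å too long. At the outset Rh6-C8 is 2.25 Å, at the top 2.24 Å, at the finish 2.35 Å. In the end structure C4 is bonded to Rh6 as an alkyl carbon, C8 has become a methyl group carrying the former H6, and the chelate and the methanol stay on the metal. At the end H6 and C8 are held by Rh6 in an agostic contact that is not drawn. C8-H6 is 1.18 Å at the finish. The saddle-point length of C8-H6 is left out, as the method fixes it less well. C4-C8 is 1.42 Å at the top, against 1.38 Å at the outset and 1.49 Å at the finish. Rh6-C4 is 2.16 Å at the top and 2.08 Å at the finish. The chelate comes next. At the outset Rh6-P5 is 2.36 Å, at the top 2.32 Å, at the finish 2.22 Å. Rh6-P7 comes to 2.30 Å at the top, against 2.26 Å at the outset and 2.35 Å at the finish. Last, look at the methanol and the fused ring. The distance H1···N3 stays at 1.8 Å throughout.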